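`C[CH:3]=[N+:7]=[N-:8].C[C:5](C)=[CH2:4]>>C[C@H:3]1[N:7]=[N:8][C:5](C)(C)[CH2:4]1`

`COC(=O)[CH:3]=[N+:7]=[N-:8].C[C:5](C)=[CH2:4]>>COC(=O)[C@H:3]1[N:7]=[N:8][C:5](C)(C)[CH2:4]1`

The two reactions shown share their class: either one, taken from left to right as drawn, is a 1,3-dipolar cycloaddition of a diazo compound to an alkene.

Fixed across both: the alkene, with its methylene end C4 double-bonded to C5 and two methyl groups on C5, and the diazo chain C3, N7, N8, with a positive formal charge on N7 and a negative one on N8. These two separate molecules make up the left-hand side of the methyl member and of the methoxycarbonyl member alike. The right-hand side of each is one molecule with no formal charges, a five-membered ring running C3, N7, N8, C5, C4 and back to C3. Two bonds form, and they close that ring: C3-C4 and N8-C5. C3-N7 drops to a single bond, and C4-C5 drops to a single bond, so those two double bonds are gone on the right. The formal charges on N7 and N8 are gone as well.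

The one change between the members is the group on C3. In the methyl member it is a methyl group; in the methoxycarbonyl member it is a methoxycarbonyl group, joined through its carbonyl carbon. On the left it sits directly on C3, the carbon end of the diazo chain, an atom whose bonds change. On the right it sits on C3 again, now a ring carbon bonded to C4 and N7.

The four reaction energies are computed at B3LYP-D3(BJ)/def2-SVP for the gas phase; lower means more negative or less positive, and a lower member is named only where the two differ by more than 1.0 kcal/mol; structures are not part of the comparison: reactants and products are those of B3LYP-D3(BJ)/def2-SVP, and so are the harmonic frequencies; right-hand side less left-hand side, taken between the separate, relaxed molecules of the two sides: that is either member's reaction energy; zero-point correction means adding, for each molecule, the energy that its harmonic vibrations keep at absolute zero.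

For the reaction energy in electronic energy the calculation returns -36.0 kcal/mol for the methyl member and -28.5 kcal/mol for the methoxycarbonyl member; the two differ by 7.5 kcal/mol, with the methyl member the lower.

The reaction energies in the zero-point-corrected energy are -30.9 kcal/mol (the methyl member) and -23.8 kcal/mol (the methoxycarbonyl member): the methyl member is lower in reaction energy by 7.1 kcal/mol.

The difference, the methoxycarbonyl member's reaction energy less the methyl member's, is what a formal exchange would cost or give: the methoxycarbonyl member's reaction forwards together with the methyl member's backwards.

The methyl member's reaction energy shifts by +5.1 kcal/mol between electronic energy and the zero-point-corrected energy; the methoxycarbonyl member's shifts by +4.7 kcal/mol; the difference between the two changes by 0.4 kcal/mol, from +7.5 kcal/mol to +7.1 kcal/mol.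

Within the class (132 counted pairs from 150 reactions), signs aside, the median is 5.4 kcal/mol for a reaction energy's shift and 0.2 kcal/mol for a difference's change, and 0.4 kcal/mol bounds the change in eight pairs out of ten; for the 92 pairs that can be ranked in electronic energy, the ranking in the zero-point-corrected energy is the same in 87, reversed in none and too close to call in 5; that count includes this pair.

For a pair of the class that was not counted, estimate the difference in the zero-point-corrected energy by the one in electronic energy; eight times out of ten the two lie within 0.4 kcal/mol; the lower member stays the lower in 87 of 92 pairs that can be ranked; single reaction energies are shifted at least twice as much, 5.4 kcal/mol against 0.2 kcal/mol in the median; the accuracy of the harmonic treatment is not what these counts test.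

Carried over unchanged, this pair's difference would be off by 0.4 kcal/mol, within the 0.4 kcal/mol allowed; the ranking is the same both times: the methyl member lies lower in electronic energy and in the zero-point-corrected energy.

How often such an estimate holds was counted on some computed cases of the class; for further cases it may hold less often.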